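Which way round does this azide join this alkyne, and how high is the barrier each way?

Good question, and the place to begin is the drawing. The azide `CC(C)(C)[N:8]=[N+:1]=[N-:6]` has its tert-butyl group on N8, and N1 stands between that nitrogen and the terminal N6, which carries no group. The alkyne `FC(F)C[C:7]#[CH:2]` has two different ends: C2 bears a hydrogen, and C7 bears the difluoroethyl chain.

Each molecule must bond through both of its ends, so a ring of five atoms closes. That leaves two ways to pair the ends. One pairing is `CC(C)(C)[N:8]=[N+:1]=[N-:6].FC(F)C[C:7]#[CH:2]>>CC(C)(C)[n:8]1[n:1][n:6][c:7](CC(F)F)[cH:2]1`: the new bonds are N8-C2 and N6-C7, and the product is `CC(C)(C)[n:8]1[cH:2][c:7](CC(F)F)[n:6][n:1]1`. In this product, C2 stands between N8 and C7. Its name is the substituted carbon at terminal nitrogen path: C7 meets N6. The other pairing is `CC(C)(C)[N:8]=[N+:1]=[N-:6].FC(F)C[C:7]#[CH:2]>>CC(C)(C)[n:8]1[n:1][n:6][cH:2][c:7]1CC(F)F`: the new bonds are N8-C7 and N6-C2, and the product is `CC(C)(C)[n:8]1[n:1][n:6][cH:2][c:7]1CC(F)F`. In this product, N8 and C7 are neighbours. Its name is the substituted carbon at substituted nitrogen path: C7 meets N8.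

What would one expect from the structures alone? The forecaster reasoned that the two fluorines would lower the empty orbital of the alkyne and would pull its larger lobe toward C2. The forecaster argued that N8 should then prefer to bond to C2. The forecaster thought that forming N8-C7 would press the tert-butyl group against the difluoroethyl chain and would raise the barrier of that path. Forming N8-C2 should keep the tert-butyl group next to a mere hydrogen. The forecaster expected that the substituted carbon at terminal nitrogen path would have the lower barrier, and that a gap of definite size would separate the two paths.

What follows is electronic energy at ωB97M-V/def2-TZVP on geometries from B3LYP-D3(BJ)/def2-SVP in the gas phase wherever nothing else is named, with each barrier counted from the separated molecules. On the order of the two paths: the blind forecast that the substituted carbon at terminal nitrogen path would have the lower barrier holds: the barrier in electronic energy above the separated molecules at ωB97M-V/def2-TZVP//B3LYP-D3(BJ)/def2-SVP in the gas phase on the substituted carbon at terminal nitrogen path, 19.3 kcal/mol, is lower than that on the substituted carbon at substituted nitrogen path, 20.7 kcal/mol. The blind forecast of 2.0 kcal/mol for the gap by which the substituted carbon at terminal nitrogen path would lie below the other, both barriers taken in electronic energy above the separated molecules at ωB97M-V/def2-TZVP//B3LYP-D3(BJ)/def2-SVP in the gas phase, came out 0.6 kcal/mol too large, which counts as a hit.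

Next come the saddle points themselves. By bond order is meant the Wiberg bond order in the IAO basis, by charge the IAO charge, at B3LYP-D3(BJ)/def2-SVP. How far along are the new bonds there? The transition state is early in both paths. Start with the pairing of C7 and N6: N8-C2 at the transition state of the substituted carbon at terminal nitrogen path, 2.18 Å, and N6-C7, 2.19 Å, are about the same. At the transition state of the substituted carbon at terminal nitrogen path, N8-C2 and N6-C7 are about equally far along. Now the pairing of C7 and N8: N8-C7 at the transition state of the substituted carbon at substituted nitrogen path, 2.26 Å, is longer than N6-C2, 2.06 Å.

With both saddle points in view, we can return to the energies. The substituted carbon at terminal nitrogen path is favoured over the substituted carbon at substituted nitrogen path, of the paths computed, and the barrier in electronic energy above the separated molecules at ωB97M-V/def2-TZVP//B3LYP-D3(BJ)/def2-SVP in the gas phase of the substituted carbon at terminal nitrogen path lies 1.4 kcal/mol below that of the substituted carbon at substituted nitrogen path.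

What about the charges on the two ends of the azide? Begin with the nitrogen that carries the tert-butyl group: the charge on N8 at the transition state of the substituted carbon at substituted nitrogen path, -0.23 e, is more negative than that at the transition state of the substituted carbon at terminal nitrogen path, -0.20 e. For the terminal nitrogen, the charge on N6 at the transition state of the substituted carbon at terminal nitrogen path, -0.20 e, is more negative than that at the transition state of the substituted carbon at substituted nitrogen path, -0.17 e.

The two products are different molecules, and each has its own energy. The reaction energy in electronic energy between the separate, relaxed molecules of the two sides at ωB97M-V/def2-TZVP//B3LYP-D3(BJ)/def2-SVP in the gas phase on the substituted carbon at substituted nitrogen path, -70.5 kcal/mol, is higher than that on the substituted carbon at terminal nitrogen path, -76.2 kcal/mol. The same two saddle points also have a second pair of barriers: the barrier in electronic energy above the separated molecules at B3LYP-D3(BJ)/def2-SVP in the gas phase on the substituted carbon at substituted nitrogen path, 14.8 kcal/mol, is higher than that on the substituted carbon at terminal nitrogen path, 13.5 kcal/mol.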